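What happens to the bonds in this step, and how does its barrier at two levels of theory stand among the steps of its class, with what allowance for a next step? The step as drawn is `C=[C:5]1[C-:9](C)[C@H:1](C)[N@H+:4]1N>>C=[C:5](/[C:9](C)=[CH:1]\C)[NH:4]N`, and at its reacting atoms a methyl group sits on C1, a second methyl group on C9, an amino group on N4 and a methylene group on C5. The class of this step gathers steps that start from one molecule, drawn from a public data set and recomputed alike, in each of which, as here, a carbon-nitrogen bond breaks and a carbon-carbon single bond becomes a double bond. The class takes in which changing bonds share an atom and leaves out all else in a structure; in size the members go up to 10 non-hydrogen atoms. The reactant is a four-membered ring made of C5, C9, C1 and N4. Beside its methyl group C1 bears one hydrogen, and beside its amino group N4 bears one hydrogen; both atoms are drawn as stereocentres. C9 carries the formal negative charge and N4 the formal positive charge, and these two atoms stand across the ring from each other, each bonded to C1 and to C5. C5 holds its methylene group by a double bond outside the ring. In the step, N4-C1 breaks, which opens the ring, and C9-C1 rises to a double bond. The product is an uncharged open chain with a new double bond between C9 and C1, on which C1 bears a hydrogen and its methyl group, drawn cis to C5, and C9 bears its methyl group and C5; N4, now a neutral nitrogen, links C5 to the amino group. Barriers from the minimum at the reactant end of the path, in electronic energy, in the gas phase, on geometries optimised at B3LYP-D3(BJ)/def2-SVP. -0.2 kcal/mol: by so much this step's barrier moves from M06-2X/def2-TZVP, 15.4 kcal/mol, to ωB97M-V/def2-TZVP, 15.2 kcal/mol. In its class, 87 steps computed alike, the same change comes to -0.9 kcal/mol in the median and to between -1.5 kcal/mol and -0.3 kcal/mol in eight of ten: this step lies over the upper end of that span. To estimate the barrier at ωB97M-V/def2-TZVP of a next step computed alike, take its barrier at M06-2X/def2-TZVP, add the median of the class and keep 0.6 kcal/mol as allowance; eight of ten or more of the counted steps lay inside. This step's own barriers, 15.4 kcal/mol at M06-2X/def2-TZVP and 15.2 kcal/mol at ωB97M-V/def2-TZVP, differ by 0.2 kcal/mol; the class's median added gives a sum of 14.5 kcal/mol, 0.7 kcal/mol away: outside the allowance; for this one step adding the median widens the miss. The 87 steps counted include this step.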